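`c12[CH2:4][N:5]([CH2:2]Cc2c(Cl)c(c(c1Cl)O)O)[C:1](=[O:6])[CH2:3]Cc1cnc(cc1)C(F)(F)F`

Two ring methylene groups, C2 and C4, flank the nitrogen N5, while the carbonyl oxygen O6 and the chain methylene C3 flank the carbon C1, in `c12[CH2:4][N:5]([CH2:2]Cc2c(Cl)c(c(c1Cl)O)O)[C:1](=[O:6])[CH2:3]Cc1cnc(cc1)C(F)(F)F`. The nitrogen N5 carries three carbons and no hydrogen. Its two ring neighbours differ: C4 joins the aromatic ring directly, whereas C2 reaches it through a further methylene group. Together they belong to a six-membered saturated ring fused to a benzene ring that bears two hydroxy groups and two chlorine atoms. On the other side, C3 leads through one further methylene group to a pyridine ring with a trifluoromethyl group. The motion is a turn about the carbon-nitrogen bond of a tertiary amide. The carbonyl end thus brings the long chain with it, and the nitrogen end holds the fused rings. The source of both geometries and energies is the neural network potential OrbMol v2. The drawing leaves several matters open. Which ring methylene faces O6 at each end of the path? C2 and C4 trade places: C2 is on the side of O6 at the outset, C4 at the finish. The torsion O6-C1-N5-C2 is about -10° at the outset, 61° at the top and about 175° at the finish. The torsion O6-C1-N5-C4 goes from about -160° through -66° at the top to about 5°. How do the two ring methylenes stand as the carbonyl group passes them? At the top C2 and C4 straddle the carbonyl plane and lean toward O6. What happens to the three bonds at the nitrogen? The sum of the three bond angles at N5 is 354° at the outset, about 335° at the top and 359° at the finish. What becomes of the turning bond and the bonds beside it? C1-N5 moves from 1.37 Å at the outset to 1.44 Å at the top and to 1.36 Å at the finish. C1-O6 stands at 1.20 Å at the top, against 1.22 Å at the outset and 1.22 Å at the finish. C1-C3 passes from 1.52 Å through 1.50 Å at the top to 1.52 Å. Does the chain on C1 keep still during the passage? A turn about C1-C3 comes with the motion. The potential approximates ωB97M-V with def2-TZVPD. The remaining questions concern energy: what does the passage cost, and how do the two ends compare? Energies are gas-phase electronic energy, measured from the first minimum. The path from the outset to the top carries a barrier of 17.4 kcal/mol. The path started from one starting conformer. The end minus the start comes to 0.8 kcal/mol, and the two count as level. Just one of the two paths over the top was followed.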